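`c1ccc([C:7]#[N+:1][S-:2])cc1.COCC[C:5]#[CH:3]>>COCC[c:5]1[c:7](-c2ccccc2)[n:1][s:2][cH:3]1`

`c1ccc([C:7]#[N+:1][S-:2])cc1.FC(F)(F)C[C:5]#[CH:3]>>FC(F)(F)C[c:5]1[c:7](-c2ccccc2)[n:1][s:2][cH:3]1`

Taken from left to right as drawn, each of the two reactions is a 1,3-dipolar cycloaddition of a nitrile sulfide to an alkyne.

Same in both reactions: the left-hand side holds one nitrile sulfide, a phenyl ring on C7, then the chain C7, N1, S2, with a triple bond between C7 and N1, a formal positive charge on N1 and a formal negative charge on S2. Its partner each time is a terminal alkyne with the triple bond C5-C3, hydrogen on C3 and a side chain on C5. The right-hand side of each reaction is a single molecule with a five-membered ring and no formal charges. The ring runs C5, C7, N1, S2, C3. Two bonds are new there, the same two in both reactions: C7-C5 and S2-C3. C7-N1 and C5-C3 are triple on the left-hand side; on the right-hand side each is a ring bond, and the two triple bonds are gone. The one change from member to member is the group at the end of the side chain. In the methoxymethyl member, C5 carries a methylene carbon, and that carbon carries the methoxymethyl group. In the trifluoromethyl member, the methylene carbon on C5 carries the trifluoromethyl group. The changed group therefore sits further off: one methylene carbon stands between it and C5, on the left-hand side and on the right-hand side alike.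

Both reaction energies are defined alike: the difference between the separate, relaxed molecules of the two sides, with the left-hand side subtracted; a difference of 1.0 kcal/mol or less is too close to call; above that, the lower reaction energy is the more negative or less positive one; the reaction energies compared are electronic ones, for the gas phase; the same structures, those optimised at B3LYP-D3(BJ)/def2-SVP, are used at both levels.

The reaction energies at B3LYP/def2-SVP are -69.0 kcal/mol (the methoxymethyl member) and -71.4 kcal/mol (the trifluoromethyl member); the two differ by 2.4 kcal/mol, with the trifluoromethyl member the lower.

The methoxymethyl member has a reaction energy of -78.8 kcal/mol at B3LYP-D3(BJ)/def2-SVP, the trifluoromethyl member one of -80.6 kcal/mol; the trifluoromethyl member's reaction energy is the lower of the two, by 1.8 kcal/mol.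

Run the trifluoromethyl member's reaction forwards and the methoxymethyl member's backwards, on paper: the energy of that exchange is the trifluoromethyl member's reaction energy less the methoxymethyl member's.

As the level changes, the methoxymethyl member's reaction energy shifts by -9.8 kcal/mol, the trifluoromethyl member's by -9.2 kcal/mol; the difference reads -2.4 kcal/mol at B3LYP/def2-SVP and -1.8 kcal/mol at B3LYP-D3(BJ)/def2-SVP and so changes by 0.6 kcal/mol.

In this class, where 434 pairs of 325 reactions are counted, one reaction energy shifts by 8.4 kcal/mol and a pair's difference by 0.3 kcal/mol (median sizes); in eight pairs out of ten the difference changes by 0.9 kcal/mol at most; of 262 pairs with a lower member at B3LYP/def2-SVP, that member is still the lower at B3LYP-D3(BJ)/def2-SVP in 212, the other one in none, and the call is too close in 50; the pairs counted for the class include this pair.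

For a pair of the class that was not counted, estimate the difference at B3LYP-D3(BJ)/def2-SVP by the one at B3LYP/def2-SVP; eight times out of ten the two lie within 0.9 kcal/mol; the lower member stays the lower in 212 of 262 pairs that can be ranked; single reaction energies are shifted at least twice as much, 8.4 kcal/mol against 0.3 kcal/mol in the median; the accuracy of either level is not what these counts test.

This pair: a change of 0.6 kcal/mol in the difference, within the 0.9 kcal/mol that covers eight pairs in ten; at B3LYP/def2-SVP as at B3LYP-D3(BJ)/def2-SVP, the lower reaction energy belongs to the trifluoromethyl member.

How often such an estimate holds was counted on some computed cases of the class; for further cases it may hold less often.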